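The bonds that have to be made and broken are read from the labelled atoms of `C/[N:3]=[N+:9](\C)[N-:5]C1CC1.C1C[CH:2]=[CH:4]O1>>C[N:3]1[N:9](C)[N:5](C2CC2)[C@@H:4]2OCC[C@H:2]12`. As drawn, from left to right, this step is a 1,3-dipolar cycloaddition of an azimine to an alkene. The azimine `C/[N:3]=[N+:9](\C)[N-:5]C1CC1` is an open chain of three nitrogen atoms. N3, at one end, carries a methyl group and is drawn with a double bond to the central atom N9. N9 carries a second methyl group and the formal positive charge. N5, at the other end, carries the formal negative charge and a cyclopropyl group, and the three-membered ring of that group is untouched in the step. The alkene `C1C[CH:2]=[CH:4]O1` is a five-membered ring that holds one oxygen atom and the double bond C2-C4. C4 carries one hydrogen and is bonded directly to the ring oxygen. C2 carries one hydrogen and is bonded to a ring methylene group. Two bonds form, N3-C2 and N5-C4: the methyl-bearing end of the azimine joins the carbon beside the methylene group, and the cyclopropyl-bearing end joins the carbon beside the oxygen. C2-C4 drops to a single bond, and N3-N9 drops to a single bond. The product as drawn has no formal charges. Its new five-membered ring consists of N3, N9, N5, C4 and C2, and it shares C2-C4 with the oxygen ring. N3 now bears its methyl group, N9 and C2; N5 bears its cyclopropyl group, N9 and C4. C4 now bears N5, the ring oxygen, C2 and hydrogen, and C2 bears N3, the methylene group, C4 and hydrogen. Counted from the separated molecules: electronic energies, gas phase, geometries from B3LYP-D3(BJ)/def2-SVP throughout. The path computed for this step runs through the endo saddle point. This step's barrier reads 24.8 kcal/mol at B3LYP/def2-SVP and 14.3 kcal/mol at B3LYP-D3(BJ)/def2-SVP, a move by -10.5 kcal/mol. That move has a median of -10.3 kcal/mol in its class (154 steps computed alike) and runs from -11.6 kcal/mol to -8.5 kcal/mol in eight of ten: this step lies inside that span. The barrier at B3LYP/def2-SVP with the class's median added came within 1.8 kcal/mol of the barrier at B3LYP-D3(BJ)/def2-SVP in eight of ten or more of these steps: allow for as much on a next step of the class. For this step the sum is 14.5 kcal/mol and the barrier at B3LYP-D3(BJ)/def2-SVP 14.3 kcal/mol: 0.2 kcal/mol apart, within the allowance.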